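`COCC[C:5]1(F)[N:7]=[N:8]1`

Look at C5 in `COCC[C:5]1(F)[N:7]=[N:8]1`: what does it carry? You find a fluorine atom and a methoxyethyl chain, and its other two bonds run to N7 and N8. What joins those two nitrogens? A double bond, and the three atoms C5, N7 and N8 form a three-membered ring. Here is the reaction as drawn: `COCC[C:5]1(F)[N:7]=[N:8]1>>COCC[C:5]F.[N:7]#[N:8]`. As drawn, from left to right, this step is a loss of dinitrogen from a diazirine to a carbene. Which bonds change? C5-N7 breaks, and C5-N8 breaks in the same step. Where do N7 and N8 end up? They form the separate molecule `[N:7]#[N:8]`, with N7-N8 drawn as a triple bond. And what stands at C5? In the carbene `COCC[C]F`, that carbon bears the fluorine and the chain as its two substituents. In the steps of this class one molecule passes through the saddle point; either barrier is a height above the reactant at its lowest located minimum; energies, harmonic frequencies and geometries are from B3LYP-D3(BJ)/def2-SVP, gas phase. Vibrations keep half a quantum each even at absolute zero: the zero-point energy; its change on the way to the saddle point goes into the barrier. This step's barrier goes from 36.7 kcal/mol in electronic energy to 34.5 kcal/mol with zero-point energy: by -2.2 kcal/mol. Counted over 106 of the class's steps, the correction has a median of -2.2 kcal/mol; the middle four fifths reach from -2.4 kcal/mol to -1.7 kcal/mol; the step told here lies inside that range. To estimate a further step of this class, take 2.2 kcal/mol off its electronic barrier and expect to be within 0.5 kcal/mol, as for at least four in five counted steps. Here: 36.7 kcal/mol less 2.2 kcal/mol leaves 34.5 kcal/mol, against 34.5 kcal/mol computed: 0.0 kcal/mol apart, inside the margin.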